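`C=C(C)[C:5]1([NH2:6])[CH2:7][CH:9]1N`

Which bonds have to be made and broken among C5, N6, C7 and C9 in `C=C(C)[C:5]1([NH2:6])[CH2:7][CH:9]1N>>C=C(C)[C:5](=[CH2:7])[CH:9](N)[NH2:6]`? The class of this step gathers steps that start from one molecule, drawn from two public data sets and recomputed at one level, in each of which, as here, a carbon-nitrogen bond forms, a carbon-carbon bond breaks, a carbon-nitrogen bond breaks and a carbon-carbon single bond becomes a double bond. In the steps of one class the same bonds change and the same ones share an atom; the members have at most 10 non-hydrogen atoms.

What is the starting molecule? It is a cyclopropane whose three ring atoms are C5, C7 and C9. C5 carries the amino nitrogen N6 and an isopropenyl group. C7 is the ring methylene, with two hydrogens. C9 carries one hydrogen and a further amino group.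

Which bond is made? C9-N6 forms, and this joins N6 to a ring carbon that held no bond to it in the starting molecule.

Which bonds are lost? C9-C7 breaks, which opens the ring between the methylene and the carbon with the further amino group. C5-N6 breaks, which takes the amino group away from C5.

What does the product hold that is new? C5-C7 rises to a double bond, with C7 as a methylene end. C5 now bears this double bond, the isopropenyl group and C9, and the open chain is a diene. C9 bears two amino groups and one hydrogen.

What do the reacting atoms form on the way? At the saddle point C5, N6, C9 and C7 form a ring of four atoms.

Measured from the minimum at the reactant end of the path, the two barriers share one level, B3LYP-D3(BJ)/def2-SVP in the gas phase, which also gave geometries and harmonic frequencies; in this class one molecule passes through the saddle point. The energy that vibrations keep at absolute zero, the zero-point energy, differs between starting point and saddle point: that difference is added to the electronic barrier. A correction of -4.4 kcal/mol leads from this step's barrier of 66.9 kcal/mol in electronic energy to 62.5 kcal/mol with zero-point energy. The class is counted over 387 steps: their median correction is -2.6 kcal/mol, and four in five of them fall between -3.4 kcal/mol and -1.6 kcal/mol; the step told here lies under that range. With 2.6 kcal/mol taken off, the electronic barrier met the barrier with zero-point energy within 1.0 kcal/mol in at least four of five counted steps; the same serves for a further step of the class. On this step the rule predicts 64.3 kcal/mol, the calculation finds 62.5 kcal/mol, 1.8 kcal/mol away, outside the margin.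

How often such an estimate holds was counted on some computed cases of the class; for further cases it may hold less often.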